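`c1(n[c:3](c(C(=O)N)n1Cc1cc2c(cc1)oc(c2Br)-c1c(NS(=O)(C(F)(F)F)=O)cccc1)[Cl:5])CCC.C1C[NH:4]CC1`

Two bonds concern us at this board, C3-N4 and C3-Cl5, and we write them into the reaction as drawn: `c1(n[c:3](c(C(=O)N)n1Cc1cc2c(cc1)oc(c2Br)-c1c(NS(=O)(C(F)(F)F)=O)cccc1)[Cl:5])CCC.C1C[NH:4]CC1>>O=S(C(F)(F)F)(Nc1c(-c2c(Br)c3cc(Cn4c([c:3](nc4CCC)[NH+:4]4CCCC4)C(N)=O)ccc3o2)cccc1)=O.[Cl-:5]`. The substrate has a five-membered ring with two nitrogen atoms. In that ring, C3 bears Cl5, and the neighbouring ring carbon bears the amide group. On the left, N4 belongs to the pyrrolidine and carries one hydrogen. On the right, C3-N4 is a new bond and N4 bears a formal positive charge; C3-Cl5 is lost, and Cl5 stands apart as a chloride ion. In kind, the step is an attack of a neutral amine at a chlorine-bearing heteroaryl carbon.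

We have one saddle point, and several numbers can be quoted for it. How high is the barrier? In which kind of energy do we quote it, and from which zero do we count it? We fix a convention: barriers start from the separated molecules, as gas-phase electronic energy, where nothing else is named. Both energies and geometries were produced by OrbMol v2, which is a neural network potential.

We begin with the bare electronic energy, and the computation shows a barrier of 19.3 kcal/mol, in electronic energy, above the separate molecules. A single starting conformer lies behind the barrier.

Now we turn to free energy, with low modes treated after Grimme. In that treatment each vibration's entropy lies between that of a harmonic oscillator and that of a free rotor, the softer the vibration the closer to the rotor, while zero-point energy and enthalpy stay harmonic. In free energy (low modes after Grimme, 1 atm and 298 K), the barrier counted from the separate molecules is 16.6 kcal/mol above its value in electronic energy. We then read a barrier of 35.9 kcal/mol, in free energy, above the isolated molecules.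

What happens to the count when we take the two partners as a pair, held to each other, and leave the separated molecules aside? Here the computation gives a barrier of 29.0 kcal/mol, in electronic energy, above the complex of the two partners. From the complex of the two partners the electronic barrier is 9.7 kcal/mol higher than from the separated molecules. For the pair, we also write down a barrier of 31.4 kcal/mol, in free energy, above the complex of the two partners.

Where does the step lead? This step has a -17.4 kcal/mol reaction energy, in electronic energy, between the minima at either end, the products lying together as an ion pair (from the complex, not from the separate molecules). The potential was trained to match ωB97M-V with def2-TZVPD. The energy of the saddle point was lowered by three tenths of a kcal/mol, to agree with DFT on steps of this kind.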